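`C[S:6]C(F)(F)F.FC(F)(F)c1cccc([C:2](=[O:3])[O:8][OH:4])c1`

The bonds to look at are S6-O4, H4-O3, O4-H4 and O4-O8, with their heavy atoms all labelled in this reaction: `C[S:6]C(F)(F)F.FC(F)(F)c1cccc([C:2](=[O:3])[O:8][OH:4])c1>>C[S@@:6](C(F)(F)F)=[O:4].FC(F)(F)c1cccc([C:2]([OH:3])=[O:8])c1`. The step drawn here, read from left to right, is an oxidation of a sulfide or thiophene at sulfur by a peracid.

Take the sulfide. S6 carries two single bonds to carbon, one to a methyl group and one to a trifluoromethyl group, whose carbon holds three fluorines. S6 has no oxygen on it yet, and the molecule has no formal charge. The peracid is a benzene ring of six carbons with two substituents in a meta relationship: a second trifluoromethyl group and the carbon C2. C2 has a double bond to O3 and a single bond to O8. O8 is joined to O4 by a single bond, and O4 holds H4, so the chain out from the ring runs C2, O8, O4, H4. The ring and the two trifluoromethyl groups hold none of the bonds that change as drawn.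

On the sulfur side, S6-O4 forms. The product is a sulfoxide, in which S6 carries O4, the methyl group and the trifluoromethyl group, and it is drawn with a defined configuration at S6. On the peracid side, O4-O8 breaks, which separates O4 from the acid, and O4-H4 breaks too. H4-O3 forms, so the former H4 now sits on O3. C2-O3 drops to a single bond and O8-C2 rises to a double bond, which leaves a carboxylic acid on C2, with O3 as its hydroxyl oxygen and O8 as its carbonyl oxygen.

Gas phase, electronic energies, barriers from the separated molecules; the geometries come from B3LYP-D3(BJ)/def2-SVP. From B3LYP-D3(BJ)/def2-SVP to ωB97M-V/def2-TZVP this step's barrier goes from 10.7 kcal/mol to 20.6 kcal/mol: by +9.9 kcal/mol. Of its class 68 steps are computed alike: for them that move has a median of +10.6 kcal/mol, and eight of ten lie between +9.8 kcal/mol and +12.3 kcal/mol: this step lies inside that span. What to allow for on a next step of this class computed alike: 1.7 kcal/mol around the barrier at B3LYP-D3(BJ)/def2-SVP with the class's median added, as in eight of ten or more of these steps. On this step itself 10.7 kcal/mol with the median added gives 21.3 kcal/mol, 0.7 kcal/mol from the 20.6 kcal/mol at ωB97M-V/def2-TZVP: within that allowance; without the median added the miss is 9.9 kcal/mol; this step is one of the 68 steps counted.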